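In the reaction `CO[C@H]1[C@H]([N+](=O)[O-])[C@:3]2(C)[N:8]=[CH:5][C@H:6]1[N:9]=[N:2]2>>CO[C@H]1[C@H]([N+](=O)[O-])[C:3](C)=[N:8][CH:5]=[CH:6]1.[N:9]#[N:2]`, C3 of the reactant bears a methyl group and C6 a hydrogen atom. Next to C3 stands a ring carbon that bears a nitro group; next to C6 stands a ring carbon that bears a methoxy group, and these two carbons are bonded to each other. C3 is joined to N2 and N8, and C6 to N9 and C5. N2 and N9 are doubly bonded to each other and link C3 to C6; N8 and C5, also doubly bonded to each other, form another link between the same two atoms. C3-N2 breaks and N9-C6 breaks in the same step. N2 and N9 depart as dinitrogen, in which they share a triple bond. In the ring that remains, C3-N8 rises to a double bond, C5-N8 drops to a single bond and C6-C5 rises to a double bond. The organic product has a six-membered ring holding one nitrogen atom. A card (the numbers of one class's reactions, counted together) of this reaction's class rests on 30 reactions that we have computed ourselves; each is, as drawn, a retro-Diels-Alder loss of dinitrogen from the bridged adduct of an azine and an alkene or allene; these reactions all start from the adduct of 3-methyl-1,2,4,5-tetrazine, pyridazine or a 1,2,4-triazine, and a monosubstituted alkene, an (E)-1,2-disubstituted alkene, a 1,1-disubstituted alkene or a cyclopropene; their size: 13 to 15 non-hydrogen atoms in all. All energies here are electronic, at ωB97M-V/def2-TZVP//B3LYP-D3(BJ)/def2-SVP in the gas phase, and a barrier is measured from the minimum at the reactant end of the path. 10.2 kcal/mol is the card's median barrier, and 9.3 kcal/mol to 12.6 kcal/mol holds eight of ten of its barriers. The card checks itself: one member is left out and estimated by the median of the rest, and so each in turn; the mean miss is 1.1 kcal/mol, and for 83% of the members the estimate comes within two kcal/mol. This reaction's own estimate, made without it, is 10.2 kcal/mol. 8.9 kcal/mol is the barrier from this reaction's own calculation. That lies under the lower end of the span of the card's middle eight tenths. At 1.3 kcal/mol too high, the estimate's miss is about as large as the card's mean error of 1.1 kcal/mol. For the two breaking bonds the card keeps two counts: one of the shorter and one of the longer in each reaction; at the saddle point, for the shorter breaking bond (N9-C6 here) the card's middle eight tenths run from 1.77 Å to 1.81 Å, the card's estimate is 1.80 Å, the calculated length 1.80 Å; for the longer breaking bond (C3-N2 here) the card's middle eight tenths run from 1.83 Å to 1.88 Å, the card's estimate is 1.84 Å, the calculated length 1.82 Å.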